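`c1ccc([C:6]#[N+:1][N-:2][C:9](C2CCC2)=[CH2:8])cc1>>c1ccc([C:6]2=[N:1][N:2]=[C:9](C3CCC3)[CH2:8]2)cc1`

`c1ccc([C:6]#[N+:1][N-:2][C:9](c2cccnc2)=[CH2:8])cc1>>c1ccc([C:6]2=[N:1][N:2]=[C:9](c3cccnc3)[CH2:8]2)cc1`

One class holds both reactions shown: taken from left to right as drawn, either one is a 1,5-electrocyclisation of an N-vinyl nitrile imine.

In both reactions the left-hand side is an open chain and the right-hand side a ring. On each left-hand side a phenyl ring stands on C6, the chain runs from C6 through N1 and N2 to C9, and C8 is a methylene end attached to C9. N1 carries a formal positive charge and N2 a formal negative charge; each right-hand side carries no formal charge. The right-hand side of each reaction has one bond that its left-hand side lacks: C6-C8, a new bond between the carbon bearing the phenyl ring and the methylene end. No link between two atoms is gone; what is gone is a multiple-bond pattern. C6-N1, a triple bond on the left-hand side, is a double bond on the right-hand side. N2-C9 rises to a double bond. C9-C8 drops to a single bond. The ring on the right-hand side has five atoms, two of them adjacent nitrogens.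

The one group that is changed is the substituent on C9: a cyclobutyl group in the cyclobutyl member, a 3-pyridyl group in the 3-pyridyl member. On both sides of each reaction it is joined to C9 through a ring carbon, and so it sits directly on an atom whose bonds change. In the 3-pyridyl member the ring nitrogen of the group stands further off, two ring bonds from that carbon.

The four numbers rest on the structures optimised at B3LYP-D3(BJ)/def2-SVP, on which the harmonic frequencies are computed at the same level; the four reaction energies are computed at B3LYP-D3(BJ)/def2-SVP for the gas phase; a difference of 1.0 kcal/mol or less is too close to call; above that, the lower reaction energy is the more negative or less positive one; for both members the reaction energy is taken between the reactant and the product, each at its lowest located minimum, right-hand side less left-hand side; each free energy is that of ideal gases at 1 atm and 298.15 K.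

The cyclobutyl member has a reaction energy of -39.7 kcal/mol in electronic energy, the 3-pyridyl member one of -41.9 kcal/mol; the two differ by 2.2 kcal/mol, with the 3-pyridyl member the lower.

In free energy, -36.4 kcal/mol is computed as the reaction energy of the cyclobutyl member, -38.0 kcal/mol as that of the 3-pyridyl member; the 3-pyridyl member's reaction energy is the lower of the two, by 1.6 kcal/mol.

On paper, the 3-pyridyl member's reaction forwards and the cyclobutyl member's backwards add up to an exchange, whose energy is the 3-pyridyl member's reaction energy less the cyclobutyl member's.

The shifts from electronic energy to free energy are +3.3 kcal/mol (the cyclobutyl member) and +3.9 kcal/mol (the 3-pyridyl member); the difference was -2.2 kcal/mol and becomes -1.6 kcal/mol: a change of 0.6 kcal/mol.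

From 59 reactions of this class 86 pairs were formed and counted: by size, reaction energies shift by 3.6 kcal/mol in the median and differences change by 0.3 kcal/mol; eight in ten differences change by no more than 0.7 kcal/mol; ranking is possible in electronic energy for 54 pairs: in free energy the ranking comes out the same in 49, opposite in none, too close to call in 5; that count includes this pair.

In the case of one more pair from this class, the difference in free energy can be put equal to the one in electronic energy, a rule that is off by 0.7 kcal/mol or less eight times out of ten; the ranking is kept in 49 of 54 ranked pairs; one reaction energy alone shifts by 3.6 kcal/mol in the median, at least double the 0.3 kcal/mol of a difference; what is measured is the change of the kind of energy, not the error of the harmonic treatment.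

Held against that rule, this pair's difference changes by 0.6 kcal/mol, within the rule's 0.7 kcal/mol; and the 3-pyridyl member keeps the lower reaction energy from electronic energy to free energy.

How often such an estimate holds was counted on some computed cases of the class; for further cases it may hold less often.

With the geometries unchanged, a better level, ωB97M-V/def2-TZVP, gives electronic reaction energies of -51.2 kcal/mol for the cyclobutyl member and -52.4 kcal/mol for the 3-pyridyl member. In free energy, by the same corrections as above, they become -47.9 kcal/mol for the cyclobutyl member and -48.5 kcal/mol for the 3-pyridyl member, so there the two reaction energies are too close to rank.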